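`CC(=O)/[CH:9]=[N+:3](/C)[O-:5].COC[C:7]#[CH:2]`

Student: When these two molecules join into a ring, how do I follow the two new bonds along the way?

Start with the ring of atoms in which the bonds change. It has five members: C9, N3 and O5 from `CC(=O)/[CH:9]=[N+:3](/C)[O-:5]`, and C7 and C2 from `COC[C:7]#[CH:2]`. In the first molecule C9 carries the acetyl group and is drawn with a double bond to N3; N3 bears a methyl group and a formal positive charge, and O5 bears the formal negative charge. In the second molecule C7 and C2 are the two carbons of the triple bond; C7 holds the methoxymethyl group and C2 holds a hydrogen.

Now read the product, `COC[C:7]1=[CH:2][O:5][N:3](C)[C@H:9]1C(C)=O`. C9-C7 forms and O5-C2 forms, and these two new bonds close the ring. C9-N3 drops to a single bond. C7-C2, drawn as a triple bond at the start, is drawn as a double bond in the product. The whole change is written `CC(=O)/[CH:9]=[N+:3](/C)[O-:5].COC[C:7]#[CH:2]>>COC[C:7]1=[CH:2][O:5][N:3](C)[C@H:9]1C(C)=O`.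

That leaves the open questions. How high is the climb? Where on the path does the top lie? Do the two new bonds change side by side, or does one wait for the other?

Two conventions are needed for the walk along the path. For the energies, what follows is electronic energy at B3LYP-D3(BJ)/def2-SVP in the gas phase wherever nothing else is named, with each barrier counted from the complex of the two partners. For the bonds, by bond order is meant the Wiberg bond order in the IAO basis, by charge the IAO charge.

Begin at the reactant end and look at the two gaps that have to close, one between the carbons and one between oxygen and carbon. In the calculation, at 3% of the stretch of the path in which the bonds change the electronic energy at B3LYP-D3(BJ)/def2-SVP in the gas phase is 7.1 kcal/mol above the complex of the two partners, with C9-C7 at 2.69 Å (bond order 0.05), O5-C2 at 2.46 Å (0.07).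

The next thing to ask about is the top. The computed path places it as follows: the transition state lies at 44% of the stretch of the path in which the bonds change. The climb to it is a barrier in electronic energy above the complex of the two partners at B3LYP-D3(BJ)/def2-SVP in the gas phase that comes to 15.4 kcal/mol. On the same geometries, a second treatment of the energy yields a barrier in electronic energy above the complex of the two partners at ωB97M-V/def2-TZVP//B3LYP-D3(BJ)/def2-SVP in the gas phase that comes to 17.6 kcal/mol.

Move on toward the product end and look again at the same two contacts, at their lengths and at their bond orders. There, at 75% of the stretch of the path in which the bonds change the electronic energy at B3LYP-D3(BJ)/def2-SVP in the gas phase is 1.8 kcal/mol below the complex of the two partners, with C9-C7 at 1.86 Å (bond order 0.72), O5-C2 at 1.69 Å (0.78).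

Set the two points you have now seen beside each other and read each bond for yourself.

What remains is your question about the sequence of the two new bonds. On that, the calculation finds that along the path O5-C2 and C9-C7 change together.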